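Which bonds have to be made and broken in `C[C:6](Br)=[CH2:2].C[C:9](=[O:3])[O:7][OH:10]>>C[C@:6]1(Br)[CH2:2][O:10]1.C[C:9]([OH:3])=[O:7]`?

As drawn, from left to right, this step is an epoxidation of an alkene by a peracid (the Prilezhaev reaction).

Three bonds are new on the product side: C2-O10, C6-O10 and H10-O3. Two are gone: O10-H10 and O10-O7.

What are the molecules on each side? On the left stand an alkene and peracetic acid. On the right stand an epoxide, a three-membered ring of two carbons and one oxygen, and acetic acid.

What sits at the reacting atoms? C6 carries a bromine atom and a methyl group, and C2 is a methylene end. C9 carries a methyl group, and O10 is the hydroxyl oxygen of the peracid, bound to O7.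

What becomes of the bonds that stay? As drawn, C2-C6 drops to a single bond, C9-O3 drops to a single bond, and O7-C9 rises to a double bond.

Only the level of the energy changes: the geometries are those of B3LYP-D3(BJ)/def2-SVP; the comparison is of electronic energies in the gas phase; reaction energies are differences between the separate, relaxed molecules of the two sides. From B3LYP-D3(BJ)/def2-SVP to B3LYP-D3(BJ)/def2-TZVP this step's reaction energy goes from -48.3 kcal/mol to -45.8 kcal/mol; that is a shift of +2.5 kcal/mol. For this class (503 counted steps), the shift has its median at +2.8 kcal/mol; +2.3 kcal/mol to +3.4 kcal/mol holds eight of ten; among those counted, this step lies inside that span. For a further step of this class, the estimate of the reaction energy at B3LYP-D3(BJ)/def2-TZVP is the value at B3LYP-D3(BJ)/def2-SVP plus 2.8 kcal/mol, allowing 0.6 kcal/mol, as far as that span reaches from the median; the margin is on the shift between the two levels alone, not on how accurate either level is. Worked on this step, -48.3 kcal/mol plus 2.8 kcal/mol makes -45.5 kcal/mol, where B3LYP-D3(BJ)/def2-TZVP gives -45.8 kcal/mol, a gap of 0.3 kcal/mol, inside the margin.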